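Which way round does the alkyne add to this diazo compound, and what barrier does each orientation have?

Start with what the drawing gives you. The diazo compound is `O=S(=O)(c1ccccc1)[CH:7]=[N+:8]=[N-:1]`: C7 carries one hydrogen and the phenylsulfonyl group, and it is joined to the central nitrogen N8, which is joined in turn to the terminal nitrogen N1. The alkyne is `N#CC[C:6]#[CH:3]`: C3 is the bare end with its hydrogen, and C6 is the end that carries the cyanomethyl group. The two ends of the diazo chain are C7 and N1, the alkyne offers C3 and C6, and two bonds form between them.

There are two ways of pairing these atoms. On the substituted carbon at nitrogen path, C7-C3 forms and N1-C6 forms, giving `N#CC[C:6]1=[CH:3][C@@H:7](S(=O)(=O)c2ccccc2)[N:8]=[N:1]1`. On the substituted carbon at carbon path, C7-C6 forms and N1-C3 forms, giving `N#CC[C:6]1=[CH:3][N:1]=[N:8][C@H:7]1S(=O)(=O)c1ccccc1`. Each product has a five-membered ring made of C7, N8, N1, C3 and C6, the C7-N8 double bond has become a single bond, and the triple bond of the alkyne has become a double bond. Read the two rings with care. In `N#CC[C:6]1=[CH:3][C@@H:7](S(=O)(=O)c2ccccc2)[N:8]=[N:1]1` the bare C3 stands between the carbon with the cyanomethyl group and the carbon with the sulfonyl group, and in `N#CCC1=CN=N[C@H]1S(=O)(=O)c1ccccc1` those two carbons are neighbours.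

From the structures alone, the forecaster reasoned that C7 would stay the nucleophilic end of the dipole despite the sulfonyl group. The forecaster thought that C3 would be the more electrophilic alkyne carbon. It also expected that the sulfonyl group and the cyanomethyl chain would get in each other's way on adjacent ring atoms if C7 joined C6. The forecaster expected that the substituted carbon at nitrogen path would have the lower barrier.

Energies are given in electronic energy at ωB97M-V/def2-TZVP//B3LYP-D3(BJ)/def2-SVP in the gas phase, unless something else is named, and a barrier is counted from the separated molecules. On the two barriers, the blind forecast that the substituted carbon at nitrogen path would have the lower barrier does not hold: the barrier in electronic energy above the separated molecules at ωB97M-V/def2-TZVP//B3LYP-D3(BJ)/def2-SVP in the gas phase on the substituted carbon at carbon path, 16.2 kcal/mol, and that on the substituted carbon at nitrogen path, 15.2 kcal/mol, are about the same.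

Now look at the two saddle points themselves. By bond order is meant the Wiberg bond order in the IAO basis, by charge the IAO charge, at B3LYP-D3(BJ)/def2-SVP. The optimised structure on the first path has lengths of 2.21 Å for C7-C3 and 2.36 Å for N1-C6 at the transition state of the substituted carbon at nitrogen path. Turning to the second path, its saddle point has lengths of 2.28 Å for C7-C6 and 2.28 Å for N1-C3 at the transition state of the substituted carbon at carbon path, and C7-C6 and N1-C3 are about equally far along at the transition state of the substituted carbon at carbon path. For the pair as a whole, the transition state is early in both paths.

Set the two heights side by side: the barrier in electronic energy above the separated molecules at ωB97M-V/def2-TZVP//B3LYP-D3(BJ)/def2-SVP in the gas phase of the substituted carbon at nitrogen path and that of the substituted carbon at carbon path lie 1.0 kcal/mol apart, which counts as about the same. The substituted carbon at nitrogen path and the substituted carbon at carbon path lie too close to name a winner.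

What, then, can be told apart at the saddle points? The terminal nitrogen is one place to look: the charge on N1 at the transition state of the substituted carbon at nitrogen path, -0.08 e, is more negative than that at the transition state of the substituted carbon at carbon path, -0.05 e.

The two products come next. The reaction energy in electronic energy between the separate, relaxed molecules of the two sides at ωB97M-V/def2-TZVP//B3LYP-D3(BJ)/def2-SVP in the gas phase on the substituted carbon at carbon path, -58.2 kcal/mol, and that on the substituted carbon at nitrogen path, -58.4 kcal/mol, are about the same.

Last comes one further pair of barriers: the barrier in electronic energy above the separated molecules at B3LYP-D3(BJ)/def2-SVP in the gas phase on the substituted carbon at carbon path, 9.0 kcal/mol, and that on the substituted carbon at nitrogen path, 8.6 kcal/mol, are about the same.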